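`O=C[C@@:1]1(C(F)(F)F)[CH2:5][C:8](=O)[O:7]1`

A formyl group and a trifluoromethyl group sit on C1, and the methylene carbon C5 stands next to it, in the step `O=C[C@@:1]1(C(F)(F)F)[CH2:5][C:8](=O)[O:7]1>>O=C[C:1](C(F)(F)F)=[CH2:5].O=[C:8]=[O:7]`. As drawn, from left to right, this step is a loss of carbon dioxide from a beta-lactone ([2+2] cycloreversion to an alkene).

The reactant `O=C[C@@:1]1(C(F)(F)F)[CH2:5][C:8](=O)[O:7]1` is built on a four-membered ring of three carbons and one oxygen, closed through C1, C5, C8 and O7 in that order. C1 bears no hydrogen: its four bonds run to C5, O7, the formyl carbon and the trifluoromethyl carbon, and it is the one stereocentre of the molecule as drawn. C5 bears two hydrogens and no other group, and it links C1 to C8. C8 is the carbonyl carbon of the lactone: it carries an oxygen by a double bond outside the ring and is joined to the ring oxygen O7, which in turn is joined to C1. The formyl group holds a second carbonyl, with its carbon attached directly to the ring, and the three fluorines stand on the carbon attached to C1. Every bond that changes lies in the ring, and no new bond links atoms that were unbonded in the reactant. C5-C8 breaks and C1-O7 breaks; these two bonds share no atom, and the ring opens into two fragments. C5-C1 rises to a double bond, and O7-C8 rises to a double bond. The bonds to the formyl and trifluoromethyl groups stay as drawn, and no hydrogen shifts. In `[CH2:5]=[C:1](C=O)C(F)(F)F` the new carbon-carbon double bond has C1 bearing both of those groups and C5 as a methylene end, and the stereocentre is gone. C8 departs with its two oxygens as `O=C=O`, bearing a double bond to each.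

Electronic energies in the gas phase, barriers from the reactant at its lowest located minimum; both levels on geometries from B3LYP-D3(BJ)/def2-SVP. Between B3LYP-D3(BJ)/def2-SVP and ωB97M-V/def2-TZVP this step's barrier moves by +6.7 kcal/mol: from 40.7 kcal/mol to 47.4 kcal/mol. Among the 166 steps of its class computed alike the median move is +6.4 kcal/mol; between +4.3 kcal/mol and +8.0 kcal/mol lie eight of ten: this step lies inside that span. For a next step of this class computed alike: add the class's median to the barrier at B3LYP-D3(BJ)/def2-SVP and allow for 2.1 kcal/mol: so near the sum came to the barrier at ωB97M-V/def2-TZVP in eight of ten or more of these steps. On this step itself 40.7 kcal/mol with the median added gives 47.1 kcal/mol, 0.3 kcal/mol from the 47.4 kcal/mol at ωB97M-V/def2-TZVP: within that allowance.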